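Start with what you can read off the drawing: `CCC[C:5](=[O:9])[CH2:4][Si:3](C)(C)C>>CCC[C:5]([O:9][Si:3](C)(C)C)=[CH2:4]`. On the left side, C5 carries a propyl chain and a double bond to O9, and its other neighbour is C4, a methylene carbon that bears Si3. Si3 carries three methyl groups, and these stay on it from left to right. On the right side, Si3 sits on O9, and C4 is a methylene end joined to C5 by a double bond. The propyl chain on C5 is no part of the bonds that change. The step drawn here, read from left to right, is a 1,3-shift of a silyl group from carbon to oxygen. What has to happen, then? Si3-O9 forms and Si3-C4 breaks, while C4-C5 rises to a double bond and C5-O9 drops to a single bond. The four atoms to watch are Si3, C4, C5 and O9.

Take now the reasoning of a forecaster who had only these structures. The forecaster reasoned that O9 would begin to coordinate silicon with Si3-C4 still largely intact. It reasoned that silicon would readily expand its coordination, so Si3-O9 should change before Si3-C4. The forecaster argued that a step releasing energy would reach its transition state early. The forecaster assumed that the barrier would come from bending the silyl group over the carbonyl. The forecaster assumed that a hypervalent silicon intermediate would be no true minimum, so the path should run in one continuous stage.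

Let us walk the path from the reactant end. What follows is electronic energy at B3LYP-D3(BJ)/def2-SVP in the gas phase wherever nothing else is named, with each barrier counted from the minimum at the reactant end of the path. Bond orders are Wiberg bond orders in the IAO basis. Keep your eyes on Si3 and its two contacts, C4 and O9: at 25% of the stretch of the path in which the bonds change the electronic energy at B3LYP-D3(BJ)/def2-SVP in the gas phase is 23.8 kcal/mol above the minimum at the reactant end of the path, with Si3-O9 at 2.21 Å (bond order 0.18), Si3-C4 at 2.04 Å (0.70).

Where does the transition state lie? The transition state lies at 54% of the stretch of the path in which the bonds change. The blind forecast that the transition state would be early does not hold: the two forming and breaking bonds have made 54% of their change in bond order at the transition state, on average: by that measure (under 40% early, over 60% late) it is central; where it lies on the way, in per cent of the stretch, is another measure.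

Do the two bonds at Si3 change one after the other? Si3-C4 and Si3-O9 are about equally far along at the transition state. On their sequence, the blind forecast that Si3-O9 would change before Si3-C4 along the path stays open: the calculation does not settle it.

How high is the top of the climb? The calculation gives a 30.6 kcal/mol barrier in electronic energy above the minimum at the reactant end of the path at ωB97M-V/def2-TZVP//B3LYP-D3(BJ)/def2-SVP in the gas phase. For the path itself you get a 34.2 kcal/mol barrier in electronic energy above the minimum at the reactant end of the path at B3LYP-D3(BJ)/def2-SVP in the gas phase. The blind forecast of 28.0 kcal/mol for the barrier in electronic energy above the minimum at the reactant end of the path at B3LYP-D3(BJ)/def2-SVP in the gas phase lies 6.2 kcal/mol under the calculated value.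

How many stages does the path have? The blind forecast that the path would run in one stage holds: the path runs in one stage.

Now look at Si3-C4 and Si3-O9 once more: at 76% of the stretch of the path in which the bonds change the electronic energy at B3LYP-D3(BJ)/def2-SVP in the gas phase is 26.6 kcal/mol above the minimum at the reactant end of the path, with Si3-O9 at 1.84 Å (bond order 0.60), Si3-C4 at 2.54 Å (0.11). The point at 76% of that stretch is not the path's end: its energy stands 33.8 kcal/mol above the minimum at the product end of the path. The step as drawn has a reaction energy of -7.2 kcal/mol in electronic energy between the minima at the two ends of the path at B3LYP-D3(BJ)/def2-SVP in the gas phase.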